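What happens to the barrier of a ring closure when the group on the diazo carbon is exchanged, a trimethylsilyl group for a 4-chlorophenyl group? The 4-chlorophenyl member is drawn as `Clc1ccc([CH:8]=[N+:7]=[N-:1])cc1.C1COC([C:3]#[CH:5])O1>>Clc1ccc([C@H:8]2[N:7]=[N:1][CH:5]=[C:3]2C2OCCO2)cc1`, and the trimethylsilyl member as `C[Si](C)(C)[CH:8]=[N+:7]=[N-:1].C1COC([C:3]#[CH:5])O1>>C[Si](C)(C)[C@H:8]1[N:7]=[N:1][CH:5]=[C:3]1C1OCCO1`. Both diazo compounds meet the same alkyne, in which C3 carries a ring with two oxygen atoms and the terminal carbon C5 carries a hydrogen.

The drawings settle what has to change. Two bonds form, C8-C3 and N1-C5, and a ring of five atoms closes through C8, N7, N1, C5 and C3. C8-N7 drops to a single bond, and C3-C5 goes from a triple to a double bond. The varied group stands on C8 itself, an atom that gains a bond in this step. N1, the other atom of the diazo unit that gains a bond, lies two bonds away from C8. The exchange touches neither the alkyne nor the atoms N7 and N1.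

Two questions are therefore open. How high is the barrier in each member? And does a group on C8 act on C8-C3 alone, the bond at its own atom, or does N1-C5 register it too?

Unless something else is named, an energy here is an electronic energy at ωB97M-V/def2-TZVP on geometries from B3LYP-D3(BJ)/def2-SVP in the gas phase and a barrier is counted from the complex of the two partners. For this one exchange on C8, going from the trimethylsilyl member to the 4-chlorophenyl member lowers the barrier in electronic energy above the complex of the two partners at ωB97M-V/def2-TZVP//B3LYP-D3(BJ)/def2-SVP in the gas phase by 2.0 kcal/mol, from 19.9 kcal/mol to 17.9 kcal/mol.

The place to look for a difference is the transition state of each member, starting at the carbon that carries the group. The bond orders are of Wiberg's kind, in the IAO basis, at B3LYP-D3(BJ)/def2-SVP. Which of the two new bonds has come further in the 4-chlorophenyl member? Here the calculation finds that C8-C3 and N1-C5 are about equally far along at the transition state of the 4-chlorophenyl member. How do the two members compare at this point, bond by bond? Set side by side, the two members are about the same in the C8-C3 distance, the N1-C5 distance, the mean share of their change in bond order that the two forming bonds have made and the synchronicity, all at the transition state. As for the position of this saddle point along the path, the transition state is early in both members.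

Where does the step end? Each product holds the new ring, with C3 and C5 joined by a double bond and C8 carrying its hydrogen and the varied group. The reaction energy in electronic energy between the minima at the two ends of the path at ωB97M-V/def2-TZVP//B3LYP-D3(BJ)/def2-SVP in the gas phase for the trimethylsilyl member, -54.9 kcal/mol, is lower than that for the 4-chlorophenyl member, -50.8 kcal/mol.

How do the two barriers stand with the method that supplied the geometries? There the calculation gives a barrier of 16.1 kcal/mol in electronic energy above the complex of the two partners at B3LYP-D3(BJ)/def2-SVP in the gas phase for the 4-chlorophenyl member. Beside it stands a barrier of 17.4 kcal/mol in electronic energy above the complex of the two partners at B3LYP-D3(BJ)/def2-SVP in the gas phase for the trimethylsilyl member.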